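What can be read off the drawing before any number is asked for? The reactant `C=[CH:8][C@@:5]1(N)[C:7](=O)[C@H:1]1C` is a three-membered ring of C5, C7 and C1. C7 is the carbonyl carbon. C5 carries an amino group and a vinyl group, whose inner carbon is C8. C1 carries a methyl group and a hydrogen. The product `C=[CH:8][C:7](=O)/[C:5](N)=[CH:1]\C` is an open chain, in which C8 sits on the carbonyl carbon and the amino group stands on a carbon-carbon double bond.

Which bonds must change between the two drawings? C7-C1 breaks, and with it the ring is gone. C5-C8 breaks, and C7-C8 forms, so the vinyl group changes its place from C5 to C7. C5-C1 rises to a double bond. The reacting atoms C1, C5, C7 and C8 make up a ring of four atoms at the saddle point.

What would one say without a computer? The forecaster reasoned that the small ring and the conjugated product should make the step release much energy, and that this should keep the barrier down. It reasoned that the amino lone pair would support positive character at C5, so that C5 should let go of C8 readily. The forecaster thought that C8 would find a good partner in C7 only once C7 had lost C1. It therefore expected C5-C8 to be stretched clearly, expected C7-C8 to be still long, and expected the breaking bond to be further along than the forming one. The forecaster judged that cleaving two carbon-carbon bonds at once should nonetheless cost something.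

How long are the three bonds at the saddle point? The calculation gives C7-C1 at 1.58 Å and C5-C8 at 2.06 Å and C7-C8 at 1.73 Å at the transition state. On the breaking bond of the vinyl group: the forecast of 1.95 Å for C5-C8 came out 0.11 Å too short, which counts as a hit. On the forming bond: the forecast of 2.15 Å for C7-C8 came out 0.42 Å too long.

Lengths alone do not say how much bonding is left, so what is the yardstick? Here the charges are IAO charges and the bond orders are of Wiberg's kind, in the IAO basis, at B3LYP-D3(BJ)/def2-SVP on the data set's geometries. For the vinyl shift the calculation finds that C5-C8 has made 69% of its change in bond order at the transition state, and that C7-C8 has made 56% of its change in bond order. On these two bonds: the blind forecast that C5-C8 would be further along than C7-C8 at the transition state has the numbers leaning in its favour: they put C5-C8 ahead, though not by enough on every measure for a firm call.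

And the ring bond, whose loss opens the ring? The calculation finds that C7-C1 has made 16% of its change in bond order at the transition state. Set beside the vinyl bond, at the transition state, C5-C8 is further along than C7-C1. The same holds for the new bond: C7-C8 is further along than C7-C1 at the transition state. The forecaster's guess that C8 would find a good partner in C7 only once C7 had lost C1 did not hold. What of the bond that is drawn double in the product? The calculation gives a C5-C1 bond order of 0.97 at the transition state.

Where does the saddle point stand between the two sides? By the calculation, the three forming and breaking bonds have made 47% of their change in bond order on average, and the transition state is central.

Is charge piled up on the ring carbons? The calculation puts 0.13 e on C5 at the transition state and 0.31 e on C7.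

Only now the energies, and what has to be known before one is quoted? The convention: what follows is electronic energy at B3LYP-D3/TZVP in the gas phase wherever nothing else is named, with each barrier counted from the reactant as the data set optimised it on its own. The RGD1 data set gives the energies, at B3LYP-D3/TZVP; ours, on the set's geometries, are the bond orders and charges, at B3LYP-D3(BJ)/def2-SVP; the set assigned the saddle point to this reaction with a trained classifier, and it reports no path followed from it at a DFT level. The data set lists this step in the opposite direction: the side told here as the reactant is the one that it lists as the product, and the barrier told here is counted from the data set's own energies of the saddle point and of that side.

How high is the climb? The calculation gives a barrier of 55.8 kcal/mol in electronic energy at B3LYP-D3/TZVP in the gas phase (above the reactant as the data set optimised it on its own). On that height: the blind forecast of 35.0 kcal/mol for the barrier in electronic energy at B3LYP-D3/TZVP in the gas phase (above the reactant as the data set optimised it on its own) came out 20.8 kcal/mol too low.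

How do the two sides compare? The calculation gives a reaction energy of -34.4 kcal/mol in electronic energy at B3LYP-D3/TZVP in the gas phase (between the molecules of the two sides, each as the data set optimised it on its own). What does the way back cost? The calculation gives a reverse barrier in electronic energy at B3LYP-D3/TZVP in the gas phase (above the product as the data set optimised it on its own) that comes to 90.2 kcal/mol.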